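Begin with what the forecaster had in hand: the structures, the bonds that change, the level, the medium and what was asked. It had no number from the calculation, and neither do you yet. Here is the step: `CN1CC[N:1](CCCOc2ccc(/C=C/c3cc(=O)c(O)cn3C)cc2)CC1.[CH3:8][Cl:5]>>CN1CC[N+:1](CCCOc2ccc(/C=C/c3cc(=O)c(O)cn3C)cc2)([CH3:8])CC1.[Cl-:5]`.

The step drawn here, read from left to right, is a displacement of halide from an alkyl halide by a tertiary amine.

Read the drawing with me. The substrate holds a six-membered ring with two nitrogens. N1 is the ring nitrogen that carries the three-carbon chain, and the other ring nitrogen carries a methyl group. The chloromethane brings C8 and Cl5. N1-C8 forms and C8-Cl5 breaks, and in the product N1 bears a formal positive charge beside a chloride ion.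

What would you make of that from the structures alone? The forecaster reasoned that two neutral partners would give a separated pair of charges. It argued that no solvent would be there to stabilize that developing charge, so the barrier should be raised. The forecaster judged that the alkyl groups on N1 would polarize well and help carry positive charge, so the barrier should sit below that of a small amine. It expected the second ring nitrogen to reduce the nucleophilicity slightly. For the geometry, the forecaster reasoned that the leaving group would need to be largely ionized, so the carbon-chlorine bond should be strongly stretched. It expected the forming N1-C8 bond to remain clearly longer than the final bond. The forecaster thought a tertiary amine should sit slightly looser than a small amine.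

Now for the calculation.

The level is a learned one: OrbMol v2, a neural network potential that copies ωB97M-V/def2-TZVPD; only one starting conformer was followed.

Unless something else is named, barriers are counted from the complex of the two partners and given in electronic energy, in the gas phase, from OrbMol v2.

So how high is the climb? It comes out as a barrier of 26.5 kcal/mol; the blind forecast of 25.0 kcal/mol for the barrier proved 1.5 kcal/mol too low, which counts as a hit.

Next, look inside the saddle point. Bond orders are Wiberg bond orders from GFN2-xTB and charges are GFN2-xTB charges, on the potential's geometries.

Where does the charge go? The substrate has given up charge at the transition state, and the chloromethane has taken up charge at the transition state.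

How far have the two bonds come? The optimised structure shows an N1-C8 bond order of 0.42 at the transition state beside a C8-Cl5 bond order of 0.50.

Now the lengths, one bond at a time. For the new bond, the calculation has N1-C8 measuring 1.50 Å at the product end of the path. The saddle point has N1-C8 measuring 1.97 Å at the transition state; the forecast of 1.98 Å for N1-C8 proved 0.01 Å too long, which counts as a hit.

And the bond that breaks? Here you find C8-Cl5 measuring 1.79 Å at the reactant end of the path. Beside it stands C8-Cl5 measuring 2.32 Å at the transition state. The forecast of 2.37 Å for C8-Cl5 proved 0.05 Å too long, which counts as a hit.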